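What is actually on the page, before anyone says what happens? The step as drawn is `CCOC(=O)[C:6]1=[C:7](C)[CH2:8][C:4](=[O:3])[CH2:9]1>>CCOC(=O)[C:6]([C:7](C)=[CH2:8])=[CH2:9].[C-:4]#[O+:3]`. The reactant is a five-membered ring. In it C4 carries the carbonyl oxygen O3, and a methylene carbon is bonded to C4 on each side: C8 on one, C9 on the other. Next to C9 stands C6, which bears the ester group. Next to C8 stands C7, which bears a methyl group. C6 and C7 share the ring's double bond. The two substituents therefore sit on the ring carbons joined to the methylene carbons, one atom away from the carbonyl carbon.

The step drawn here, read from left to right, is a cheletropic loss of carbon monoxide from a cyclic ketone to a diene.

Which bonds must change for the right side to come out of the left? C8-C4 and C9-C4 break. C8-C7 rises to a double bond, and C6-C9 rises to a double bond. C7-C6 drops to a single bond. C4-O3 goes from the double bond drawn on the left to the triple bond drawn on the right. How hard all this is, and how the changes are timed, cannot be read off the drawing.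

What would one expect from the structures alone? The forecaster reasoned that C8-C4 and C9-C4 were ordinary single bonds. The forecaster argued that the payback from the conjugated diene and the carbon monoxide triple bond would come only after those bonds had largely gone. The forecaster concluded that the climb would be expensive. The forecaster expected the transition state to sit in the middle of the path, since both bonds would need to stretch before the carbon monoxide could leave. The forecaster expected a single concerted stage with no intermediate. The ester group on C6 should conjugate with the new C6-C9 double bond and pull electron density from that end. The forecaster concluded that C9-C4 would loosen before C8-C4.

Two conventions have to be fixed. What is a height measured against? Unless something else is named, an energy here is an electronic energy at B3LYP-D3(BJ)/def2-SVP in the gas phase, and a barrier is counted from the minimum at the reactant end of the path. And what measures how far a bond has gone? By bond order is meant the Wiberg bond order in the IAO basis.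

The pair of bonds to C4 is what to inspect on the way up. 49% into the stretch of the path in which the bonds change, the electronic energy at B3LYP-D3(BJ)/def2-SVP in the gas phase stands at 55.2 kcal/mol above the minimum at the reactant end of the path; C8-C4 is 2.19 Å long (bond order 0.41), C9-C4 is 1.97 Å long (0.54).

Is that the top? The saddle point still has to be located. The transition state lies at 55% of the stretch of the path in which the bonds change.

How high is that saddle, and what does a second level of theory say? The climb comes out as a 56.0 kcal/mol barrier in electronic energy above the minimum at the reactant end of the path at B3LYP-D3(BJ)/def2-SVP in the gas phase, with a 57.7 kcal/mol barrier in electronic energy above the minimum at the reactant end of the path at ωB97M-V/def2-TZVP//B3LYP-D3(BJ)/def2-SVP in the gas phase beside it. The blind forecast of 45.0 kcal/mol for the barrier in electronic energy above the minimum at the reactant end of the path at B3LYP-D3(BJ)/def2-SVP in the gas phase came out 11.0 kcal/mol too low. Then the position of the saddle: the blind forecast that the transition state would be central does not hold: judged by how far the bond changes have come, the transition state is late.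

Next comes the timing. Do the two breaking bonds go at once, or one after the other? C8-C4 is half changed at 44% of the stretch of the path in which the bonds change, and C9-C4 is half changed at 53% of that stretch. The blind forecast that C9-C4 would change before C8-C4 along the path is one that the numbers lean against: they put C8-C4 ahead, though not by enough on every measure for a firm call.

And how many stages are there? The forecast that the path would run in one stage holds: along the path the bonds change in one stage.

What remains of the two bonds to C4 beyond the saddle? 73% into the stretch of the path in which the bonds change, the electronic energy at B3LYP-D3(BJ)/def2-SVP in the gas phase stands at 51.3 kcal/mol above the minimum at the reactant end of the path; C8-C4 is 2.45 Å long (bond order 0.15), C9-C4 is 2.28 Å long (0.20). The point at 73% of that stretch is not the path's end: its energy stands 18.0 kcal/mol above the minimum at the product end of the path. The whole step carries a reaction energy of 33.3 kcal/mol in electronic energy between the minima at the two ends of the path at B3LYP-D3(BJ)/def2-SVP in the gas phase. On the same geometries the more reliable ωB97M-V/def2-TZVP gives this step a reaction energy of +28.0 kcal/mol.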